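`C[CH:9](C)[NH:1][CH2:6][NH:3]O`

The ring in which the bonds change has four atoms at the saddle point, C9, N1, C6 and N3, and it belongs to the step drawn as `C[CH:9](C)[NH:1][CH2:6][NH:3]O>>C[CH:9](C)[NH:3]O.[NH:1]=[CH2:6]`. A carbon-nitrogen bond forms, two carbon-nitrogen bonds break and a carbon-nitrogen single bond becomes a double bond: this pattern the step shares with the other members of its class, steps that start from one molecule, all from a public data set, all recomputed at one level. Of a structure only the changing bonds, and which of them have an atom in common, decide on membership; 10 non-hydrogen atoms is the largest member's size.

The reactant is a single open-chain molecule. At one end of the reacting stretch stands C9, a carbon bearing two methyl groups and one hydrogen, and this carbon is bonded to N1. N1 is a secondary amine nitrogen: it bears one hydrogen and links C9 to the methylene carbon C6. C6 bears two hydrogens and is bonded in turn to N3, which carries one hydrogen and a hydroxyl group. The oxygen of that hydroxyl group and the two methyl carbons on C9 lie outside the four reacting atoms. Four bonds change. C9-N3 forms, joining two atoms that share no bond in the reactant. C9-N1 breaks, and C6-N3 breaks. C6-N1 rises to a double bond. Two molecules result. The new C9-N3 bond gives a hydroxylamine in which N3 bears the isopropyl group, the hydroxyl group and one hydrogen. The new double bond gives methanimine, with two hydrogens on C6 and one on N1.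

B3LYP-D3(BJ)/def2-SVP for energies, geometries and harmonic frequencies alike, an ideal gas at 298.15 K and 1 atm; in this class one molecule passes through the saddle point, and barriers count from the minimum at the reactant end of the path. A Gibbs free energy of activation adds to the electronic barrier the changes in zero-point energy, thermal enthalpy and, times minus the temperature, entropy. For this step the calculation gives 82.4 kcal/mol in electronic energy and 79.1 kcal/mol in free energy: its correction is -3.3 kcal/mol. Counted over 156 of the class's steps, the correction has a median of -1.9 kcal/mol; the middle four fifths reach from -3.6 kcal/mol to -0.6 kcal/mol; the step told here lies inside that range. On a further step of the class take 1.9 kcal/mol off the electronic barrier and keep a margin of 1.7 kcal/mol: that held in at least four of five counted steps. The rule's answer for this step is 80.5 kcal/mol, the calculated barrier 79.1 kcal/mol; they part by 1.4 kcal/mol: inside the margin.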